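`N#C[C:6]#[C:5][CH2:7][B:4]1OCCO1.FC(F)[CH:9]=[O:1]`

Take a ring of six atoms: C6, C5, C7, B4, O1 and C9. That is the ring in which the bonds change at the transition state, and the whole reaction runs through it: `N#C[C:6]#[C:5][CH2:7][B:4]1OCCO1.FC(F)[CH:9]=[O:1]>>N#C[C:6](=[C:5]=[CH2:7])[C@H:9](C(F)F)[O:1][B:4]1OCCO1`. What can you read off the drawing? In the reactant, B4 is bonded to C7 and the cyano group is bonded to C6, while C9 is the carbonyl carbon of the partner and bears a difluoromethyl group. Two bonds form, C6-C9 and B4-O1, and one breaks, C7-B4. C5-C7 rises to a double bond, C5-C6 drops from a triple to a double bond, and O1-C9 drops to a single bond. The step drawn here, read from left to right, is a propargylboration of an aldehyde, in which the far end of the triple bond takes the carbonyl carbon over a ring of six.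

So how high is the barrier of this step? And what do you mean by "the barrier": which kind of energy, counted from where? One saddle point can carry several correct numbers.

Start with the convention: what follows is electronic energy at ωB97M-V/def2-TZVP on geometries from B3LYP-D3(BJ)/def2-SVP in the gas phase, with each barrier counted from the separated molecules, wherever nothing else is named. On that footing the calculation gives a barrier of 9.5 kcal/mol at ωB97M-V/def2-TZVP//B3LYP-D3(BJ)/def2-SVP in the gas phase, in electronic energy, above the separated molecules.

Now walk through the kinds of energy, one at a time. What about zero-point energy? The saddle point comes out with a barrier of 10.8 kcal/mol at ωB97M-V/def2-TZVP//B3LYP-D3(BJ)/def2-SVP in the gas phase, in electronic energy with zero-point energy, above the separated molecules. The enthalpy of activation is the heat taken up at constant pressure in going from the starting point to the saddle point. For this step the calculation has a barrier of 9.6 kcal/mol at ωB97M-V/def2-TZVP//B3LYP-D3(BJ)/def2-SVP in the gas phase, in enthalpy, above the separated molecules. And free energy? Here you meet a barrier of 26.7 kcal/mol at ωB97M-V/def2-TZVP//B3LYP-D3(BJ)/def2-SVP in the gas phase, in free energy (harmonic, 1 atm), above the separated molecules. Change the treatment of the low modes, and the figure is a barrier of 26.0 kcal/mol at ωB97M-V/def2-TZVP//B3LYP-D3(BJ)/def2-SVP in the gas phase, in free energy (low modes after Grimme, 1 atm), above the separated molecules. Now the standard state: with the harmonic treatment you get a barrier of 24.8 kcal/mol at ωB97M-V/def2-TZVP//B3LYP-D3(BJ)/def2-SVP in the gas phase, in free energy (harmonic, 1 M), above the separated molecules. With the low modes treated as well, you arrive at a barrier of 24.1 kcal/mol at ωB97M-V/def2-TZVP//B3LYP-D3(BJ)/def2-SVP in the gas phase, in free energy (low modes after Grimme, 1 M), above the separated molecules.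

So far every number has used the separated molecules as its zero. From where else can you count? The calculation also finds a barrier of 16.3 kcal/mol at ωB97M-V/def2-TZVP//B3LYP-D3(BJ)/def2-SVP in the gas phase, in electronic energy, above the complex of the two partners. Turn to free energy once more, and the complex carries a barrier of 20.5 kcal/mol at ωB97M-V/def2-TZVP//B3LYP-D3(BJ)/def2-SVP in the gas phase, in free energy (harmonic, 1 M), above the complex of the two partners.

How far apart do the two zeros lie? Counted from the complex of the two partners the barrier in electronic energy at B3LYP-D3(BJ)/def2-SVP in the gas phase is 9.9 kcal/mol higher than counted from the separated molecules. Keep basis-set superposition in mind: with a double-zeta basis, partners that sit close use each other's basis functions, so the complex and the saddle point both come out a few kcal/mol too low relative to the separated molecules.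

And where does the step lead? The path has a reaction energy of -35.3 kcal/mol at B3LYP-D3(BJ)/def2-SVP in the gas phase, in electronic energy, between the minima at the two ends of the path. The step has a reaction energy of -36.6 kcal/mol at ωB97M-V/def2-TZVP//B3LYP-D3(BJ)/def2-SVP in the gas phase, in electronic energy, between the minima at the two ends of the path.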